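`[CH3:8][OH:6].C[C:7](c1c(F)c(F)c(F)c(F)c1F)=[O:1]`

I start with what is drawn. C7 carries a methyl group, a pentafluorophenyl ring and a double bond to O1. C8 is the carbon of methanol. O6 sits on C8, H8 sits on C8, and H6 sits on O6. The step as drawn: `[CH3:8][OH:6].C[C:7](c1c(F)c(F)c(F)c(F)c1F)=[O:1]>>[CH2:8]=[O:6].C[C@H:7](c1c(F)c(F)c(F)c(F)c1F)[OH:1]`. The step drawn here, read from left to right, is an uncatalysed transfer of two hydrogens from an alcohol to a carbonyl group. I read the changes off both sides. H8-C8 breaks and H8-C7 forms. O6-H6 breaks and H6-O1 forms. C8-O6 rises to a double bond, and C7-O1 drops to a single bond.

What would one expect from these structures? The forecaster reasoned that both hydrogens must be in flight at once. The forecaster reasoned that no metal or base was there to organise the motion. It judged such a double transfer to be very demanding. The forecaster expected the pentafluorophenyl ring to ease delivery of H8 to C7. It thought methanol a weak hydride donor, and it judged the two effects to partly cancel. The forecaster reasoned that turning methanol into formaldehyde costs energy. It expected the ketone half to release energy, and it expected that release to be the weaker half. The forecaster concluded that the whole step should cost energy.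

Now I need an energy. What follows is electronic energy at ωB97M-V/def2-TZVP on geometries from B3LYP-D3(BJ)/def2-SVP in the gas phase wherever nothing else is named, with each barrier counted from the separated molecules. For the climb, the calculation gives a 32.2 kcal/mol barrier in electronic energy above the separated molecules at ωB97M-V/def2-TZVP//B3LYP-D3(BJ)/def2-SVP in the gas phase. The barrier first: the blind forecast of 45.0 kcal/mol for the barrier in electronic energy above the separated molecules at ωB97M-V/def2-TZVP//B3LYP-D3(BJ)/def2-SVP in the gas phase came out 12.8 kcal/mol too high.

Where else can I count from? Two partners can meet in a complex before they react. That complex is a second starting point. From it I have a 38.7 kcal/mol barrier in electronic energy above the complex of the two partners at ωB97M-V/def2-TZVP//B3LYP-D3(BJ)/def2-SVP in the gas phase. Counted from the complex of the two partners the barrier in electronic energy at B3LYP-D3(BJ)/def2-SVP in the gas phase is 10.8 kcal/mol higher than counted from the separated molecules. One caution: in a basis of this size each partner borrows the other's basis functions once the two are close, which lowers the complex and the transition state by a few kcal/mol against the separated molecules (basis-set superposition).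

Now I keep the geometries and change the level. On the geometries optimised at B3LYP-D3(BJ)/def2-SVP, the saddle point's and those of the minima on both sides, the barrier in electronic energy above the separated molecules in the gas phase comes to 23.5 kcal/mol at B3LYP-D3(BJ)/def2-SVP, 27.4 kcal/mol at B3LYP-D3(BJ)/6-31G(d), 31.3 kcal/mol at M06-2X/6-311+G(d,p), 31.2 kcal/mol at M06-2X/def2-TZVP and 32.2 kcal/mol at ωB97M-V/def2-TZVP. I take the shifts one at a time, each from the geometry's own level. Going from B3LYP-D3(BJ)/def2-SVP to B3LYP-D3(BJ)/6-31G(d)//B3LYP-D3(BJ)/def2-SVP, in electronic energy in the gas phase, raises the barrier, counted from the separated molecules, by 3.9 kcal/mol. Next, going from B3LYP-D3(BJ)/def2-SVP to M06-2X/6-311+G(d,p)//B3LYP-D3(BJ)/def2-SVP, in electronic energy in the gas phase, raises the barrier, counted from the separated molecules, by 7.8 kcal/mol. Then, going from B3LYP-D3(BJ)/def2-SVP to M06-2X/def2-TZVP//B3LYP-D3(BJ)/def2-SVP, in electronic energy in the gas phase, raises the barrier, counted from the separated molecules, by 7.7 kcal/mol.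

Where does the step lead? The step comes with a 5.2 kcal/mol reaction energy in electronic energy between the minima at the two ends of the path at ωB97M-V/def2-TZVP//B3LYP-D3(BJ)/def2-SVP in the gas phase. I note a 6.6 kcal/mol reaction energy in electronic energy between the minima at the two ends of the path at B3LYP-D3(BJ)/def2-SVP in the gas phase. I also note a 4.5 kcal/mol reaction energy in electronic energy between the separate, relaxed molecules of the two sides at ωB97M-V/def2-TZVP//B3LYP-D3(BJ)/def2-SVP in the gas phase. The blind forecast of 7.0 kcal/mol for the reaction energy in electronic energy between the separate, relaxed molecules of the two sides at ωB97M-V/def2-TZVP//B3LYP-D3(BJ)/def2-SVP in the gas phase came out 2.5 kcal/mol too high.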